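A: The ring in which the bonds change has six atoms at the saddle point, and the step as drawn is `COC/[CH:5]=[CH:4]/[C:1](C)(C)[O:3][C:8](C(F)(F)F)=[NH:9]>>COC[C@@H:5]([CH:4]=[C:1](C)C)[NH:9][C:8](C(F)(F)F)=[O:3]`.

B: Read it off the structures for me. Which bonds change?

A: N9-C5 forms and O3-C1 breaks. C8-O3 rises to a double bond and N9-C8 drops to a single bond. C1-C4 rises to a double bond and C4-C5 drops to a single bond.

A: As drawn, from left to right, this step is a [3,3]-sigmatropic rearrangement of an allylic imidate to an amide (the Overman type).

B: What shape does that ring take?

A: At the saddle point it is a chair.

B: Where were the structures found?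

A: The saddle point and the minima on both sides were optimised at B3LYP-D3(BJ)/def2-SVP, in gas phase. Every other level here is a single point on those geometries.

B: Two questions, then. How high is the barrier, and how far does the number differ from level to level?

A: Unless something else is named, barriers are counted from the reactant at its lowest located minimum and given in electronic energy, in the gas phase, at B3LYP-D3(BJ)/def2-SVP. The calculation gives a 26.6 kcal/mol barrier in electronic energy above the reactant at its lowest located minimum at B3LYP-D3(BJ)/def2-SVP in the gas phase.

B: Take the other levels one functional at a time. What comes from B3LYP/6-31G(d)?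

A: Here the step has a 29.6 kcal/mol barrier in electronic energy above the reactant at its lowest located minimum at B3LYP/6-31G(d)//B3LYP-D3(BJ)/def2-SVP in the gas phase.

B: And B3LYP-D3(BJ)/6-31G(d)?

A: That single point brings a 25.1 kcal/mol barrier in electronic energy above the reactant at its lowest located minimum at B3LYP-D3(BJ)/6-31G(d)//B3LYP-D3(BJ)/def2-SVP in the gas phase.

B: Now the other basis set, B3LYP-D3(BJ)/def2-TZVP.

A: The step shows a 25.1 kcal/mol barrier in electronic energy above the reactant at its lowest located minimum at B3LYP-D3(BJ)/def2-TZVP//B3LYP-D3(BJ)/def2-SVP in the gas phase.

B: What of the two remaining functionals?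

A: One single point yields a 33.6 kcal/mol barrier in electronic energy above the reactant at its lowest located minimum at M06-2X/6-311+G(d,p)//B3LYP-D3(BJ)/def2-SVP in the gas phase. The other yields a 32.3 kcal/mol barrier in electronic energy above the reactant at its lowest located minimum at ωB97M-V/def2-TZVP//B3LYP-D3(BJ)/def2-SVP in the gas phase.

B: And the reaction energies, in the same order?

A: The step has a reaction energy of -22.8 kcal/mol in electronic energy between the reactant and the product, each at its lowest located minimum at B3LYP-D3(BJ)/def2-SVP in the gas phase. Next comes a reaction energy of -21.8 kcal/mol in electronic energy between the reactant and the product, each at its lowest located minimum at B3LYP/6-31G(d)//B3LYP-D3(BJ)/def2-SVP in the gas phase, and then a reaction energy of -21.8 kcal/mol in electronic energy between the reactant and the product, each at its lowest located minimum at B3LYP-D3(BJ)/6-31G(d)//B3LYP-D3(BJ)/def2-SVP in the gas phase.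

B: The last three?

A: The calculation lands on a reaction energy of -21.3 kcal/mol in electronic energy between the reactant and the product, each at its lowest located minimum at B3LYP-D3(BJ)/def2-TZVP//B3LYP-D3(BJ)/def2-SVP in the gas phase. After that stands a reaction energy of -19.3 kcal/mol in electronic energy between the reactant and the product, each at its lowest located minimum at M06-2X/6-311+G(d,p)//B3LYP-D3(BJ)/def2-SVP in the gas phase, and then a reaction energy of -19.4 kcal/mol in electronic energy between the reactant and the product, each at its lowest located minimum at ωB97M-V/def2-TZVP//B3LYP-D3(BJ)/def2-SVP in the gas phase.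

B: Now the barriers again, each as a shift against the geometry's own level, in the order we took them.

A: Going from B3LYP-D3(BJ)/def2-SVP to B3LYP/6-31G(d)//B3LYP-D3(BJ)/def2-SVP, in electronic energy in the gas phase, raises the barrier, counted from the reactant at its lowest located minimum, by 3.0 kcal/mol.

B: The next one?

A: Going from B3LYP-D3(BJ)/def2-SVP to B3LYP-D3(BJ)/6-31G(d)//B3LYP-D3(BJ)/def2-SVP, in electronic energy in the gas phase, lowers the barrier, counted from the reactant at its lowest located minimum, by 1.5 kcal/mol.

B: And with the other basis set?

A: Going from B3LYP-D3(BJ)/def2-SVP to B3LYP-D3(BJ)/def2-TZVP//B3LYP-D3(BJ)/def2-SVP, in electronic energy in the gas phase, lowers the barrier, counted from the reactant at its lowest located minimum, by 1.5 kcal/mol.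

B: That leaves the two remaining functionals.

A: Going from B3LYP-D3(BJ)/def2-SVP to M06-2X/6-311+G(d,p)//B3LYP-D3(BJ)/def2-SVP, in electronic energy in the gas phase, raises the barrier, counted from the reactant at its lowest located minimum, by 7.0 kcal/mol. Going from B3LYP-D3(BJ)/def2-SVP to ωB97M-V/def2-TZVP//B3LYP-D3(BJ)/def2-SVP, in electronic energy in the gas phase, raises the barrier, counted from the reactant at its lowest located minimum, by 5.7 kcal/mol.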